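Notes to self on the ethylene loss from `[CH3:1][CH2:7][C@@H:3](O)[C:4]#[N:8]`. The ring in which the bonds change at the saddle point has six atoms: H1, C1, C7, C3, C4 and N8. Labelled, the reactant is `O[C@@H:3]([C:4]#[N:8])[CH2:7][CH3:1]`, and the whole step is `O[C@@H:3]([C:4]#[N:8])[CH2:7][CH3:1]>>[CH2:1]=[CH2:7].O[CH:3]=[C:4]=[NH:8]`.

Reading the drawn structures round that ring. H1 starts on the methyl carbon C1 and ends on the nitrile nitrogen N8: C1-H1 breaks and N8-H1 forms. C7-C3 breaks, which cuts the ethyl group off the carbinol carbon. C1-C7 rises to a double bond, and that gives `C=C`. C3-C4 rises to a double bond, and the triple bond C4-N8 is drawn double in the product. The hydroxyl group stays on C3 throughout and takes no part in the ring. What remains is `[NH:8]=[C:4]=[CH:3]O`, with a cumulated chain C3, C4, N8 carrying the new N-H bond.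

Two bonds break and one forms, and one molecule becomes two. The saddle point and the minima on both sides of it were optimised at B3LYP-D3(BJ)/def2-SVP; each of the other levels is a single point on those structures. Convention for everything below: unless something else is named, an energy here is an electronic energy at B3LYP-D3(BJ)/def2-SVP in the gas phase, and a barrier is counted from the minimum at the reactant end of the path.

Questions to keep in mind. How high is the barrier at the level that gave the structures? What do the other levels make of the same saddle point and the same minima? What does the dispersion term contribute?

Barriers, with the two small-basis levels ahead of the two triple-zeta ones: keeping the structures of the saddle point and of the minima on both sides as B3LYP-D3(BJ)/def2-SVP gave them, the barrier in electronic energy above the minimum at the reactant end of the path in the gas phase is 65.0 kcal/mol at B3LYP-D3(BJ)/def2-SVP, 65.9 kcal/mol at B3LYP/def2-SVP, 72.5 kcal/mol at M06-2X/def2-TZVP and 73.8 kcal/mol at ωB97M-V/def2-TZVP.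

Reaction energies, same order of levels. At the level of the structures the calculation gives a reaction energy in electronic energy between the minima at the two ends of the path at B3LYP-D3(BJ)/def2-SVP in the gas phase that comes to 52.2 kcal/mol. Switching the dispersion term off leaves a reaction energy in electronic energy between the minima at the two ends of the path at B3LYP/def2-SVP//B3LYP-D3(BJ)/def2-SVP in the gas phase that comes to 50.9 kcal/mol. Next comes a reaction energy in electronic energy between the minima at the two ends of the path at M06-2X/def2-TZVP//B3LYP-D3(BJ)/def2-SVP in the gas phase that comes to 55.3 kcal/mol. The remaining single point yields a reaction energy in electronic energy between the minima at the two ends of the path at ωB97M-V/def2-TZVP//B3LYP-D3(BJ)/def2-SVP in the gas phase that comes to 55.6 kcal/mol.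

Now the shifts of the barrier against the level of the structures. On the dispersion term, at B3LYP-D3(BJ)/def2-SVP, in electronic energy, the D3(BJ) dispersion term moves the barrier, counted from the minimum at the reactant end of the path, by 1.0 kcal/mol, which counts as about the same. Then, going from B3LYP-D3(BJ)/def2-SVP to M06-2X/def2-TZVP//B3LYP-D3(BJ)/def2-SVP, in electronic energy in the gas phase, raises the barrier, counted from the minimum at the reactant end of the path, by 7.5 kcal/mol. Finally, going from B3LYP-D3(BJ)/def2-SVP to ωB97M-V/def2-TZVP//B3LYP-D3(BJ)/def2-SVP, in electronic energy in the gas phase, raises the barrier, counted from the minimum at the reactant end of the path, by 8.8 kcal/mol.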